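The 3-furyl member is drawn as `Fc1ccccc1[C:2]#[N+:4][S-:5].c1cc([C:1]#[CH:6])co1>>Fc1ccccc1-[c:2]1[n:4][s:5][c:1](-c2ccoc2)[cH:6]1`, and the methoxymethyl member as `Fc1ccccc1[C:2]#[N+:4][S-:5].COC[C:1]#[CH:6]>>COC[c:1]1[s:5][n:4][c:2](-c2ccccc2F)[cH:6]1`. Taken from left to right as drawn, each of the two reactions is a 1,3-dipolar cycloaddition of a nitrile sulfide to an alkyne.

The single change between the two structures is the group on C1: in the 3-furyl member, a furan ring joined through a carbon two bonds from its ring oxygen; in the methoxymethyl member, a methylene carbon bearing a methoxy oxygen. Each left-hand side holds two molecules. The first, common to both members, is the nitrile sulfide `Fc1ccccc1[C:2]#[N+:4][S-:5]`, with an ortho-fluorophenyl group on C2, a triple bond from C2 to N4, a positive formal charge on N4 and a negative formal charge on S5. The second is a terminal alkyne, `[CH:6]#[C:1]c1ccoc1` or `[CH:6]#[C:1]COC`, with a triple bond from C1 to C6 and a hydrogen on C6. Each right-hand side holds one molecule, `Fc1ccccc1-[c:2]1[cH:6][c:1](-c2ccoc2)[s:5][n:4]1` or `COC[c:1]1[cH:6][c:2](-c2ccccc2F)[n:4][s:5]1`, built on a five-membered ring of C2, N4, S5, C1 and C6. Two new bonds close this ring: C2-C6 and S5-C1. The triple bonds C2-N4 and C6-C1 are gone, although each of these atom pairs remains bonded within the ring, and the formal charges on N4 and S5 are gone as well. On both sides, the changed group is bonded directly to C1, an atom whose bonds change. On the left-hand side, C6 is the neighbour of C1 across the triple bond; on the right-hand side, S5 and C6 are its ring neighbours.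

The same structures, optimised at B3LYP-D3(BJ)/def2-SVP, are used for both kinds of energy, and the harmonic frequencies come from that level; either member's reaction energy is a difference between the separate, relaxed molecules of the two sides: right-hand side less left-hand side; a difference of 1.0 kcal/mol or less is too close to call; above that, the lower reaction energy is the more negative or less positive one; the four reaction energies are computed at B3LYP-D3(BJ)/def2-SVP for the gas phase; each free energy is that of ideal gases at 1 atm and 298.15 K; two molecules end as one in both reactions: translation and rotation are given up for vibration, a loss of entropy that the free energy counts and the electronic energy does not. Taken in electronic energy, the reaction energy is -81.5 kcal/mol in the 3-furyl member's case and -83.3 kcal/mol in the methoxymethyl member's, so that the methoxymethyl member lies 1.8 kcal/mol lower. The 3-furyl member has a reaction energy of -64.5 kcal/mol in free energy, the methoxymethyl member one of -65.6 kcal/mol; the difference comes to 1.1 kcal/mol, and the lower value belongs to the methoxymethyl member. The difference, the methoxymethyl member's reaction energy less the 3-furyl member's, is what a formal exchange would cost or give: the methoxymethyl member's reaction forwards together with the 3-furyl member's backwards. Between electronic energy and free energy the shifts in reaction energy are +17.0 kcal/mol for the 3-furyl member, +17.7 kcal/mol for the methoxymethyl member; the difference was -1.8 kcal/mol and becomes -1.1 kcal/mol: a change of 0.7 kcal/mol. In this class, where 434 pairs of 325 reactions are counted, 0.4 kcal/mol is the median size of a difference's change, 17.2 kcal/mol that of a reaction energy's shift; in eight pairs out of ten the change is 0.9 kcal/mol or less; a lower member can be named in electronic energy in 229 pairs: in free energy the same member is lower in 205, the other in none, and the call is too close in 24; this pair was itself counted for the class. For one more pair from the class, the difference in free energy can be put equal to the one in electronic energy, a rule that is off by 0.9 kcal/mol or less eight times out of ten; in 205 of the 229 ranked pairs the lower member stays the same; single reaction energies are shifted at least twice as much, 17.2 kcal/mol against 0.4 kcal/mol in the median; what is measured is the change of the kind of energy, not the error of the harmonic treatment. Carried over unchanged, this pair's difference would be off by 0.7 kcal/mol, within the 0.9 kcal/mol allowed; the methoxymethyl member stays the lower member, in electronic energy and in free energy.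

How often such an estimate holds was counted on some computed cases of the class; for further cases it may hold less often.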